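Which groups sit on the reacting atoms? The step as drawn is `COc1ccc([CH2:3][C:6][O:8]C)cc1>>COc1ccc(/[CH:3]=[CH:6]/[O:8]C)cc1`. On the left, C6 is a carbene carbon with two bonds: one to O8, which carries a methyl group, and one to C3. C6 bears no hydrogen. C3 is a methylene carbon: it bears H3 and a second hydrogen, and its remaining bond goes to a benzene ring. That ring carries a further methoxy group para to C3.

As drawn, from left to right, this step is a 1,2-shift of hydrogen in a singlet carbene.

What stands on the product side? It is an alkene with C3 and C6 as its two doubly bonded carbons. C3 bears one hydrogen beside the ring, and C6 bears the former H3 beside O8.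

Which bonds differ between the two sides? H3-C6 is a new bond on the product side, and H3-C3 is gone. H3 passes from C3 to C6, its neighbour. C3-C6, drawn single on the left, rises to a double bond on the right. C6 has three bonded neighbours on the right where it has two on the left; C3 has three where it has four.

By reaction energy is meant the difference between the reactant and the product, each at its lowest located minimum; the energies are electronic, in the gas phase; both levels are run on one set of geometries, from B3LYP-D3(BJ)/def2-SVP.

This step's reaction energy is -54.9 kcal/mol at B3LYP-D3(BJ)/def2-SVP and -52.9 kcal/mol at B3LYP-D3(BJ)/def2-TZVP; that is a shift of +2.0 kcal/mol.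

For this class (117 counted steps), shifts run from +0.7 kcal/mol to +2.2 kcal/mol in eight cases of ten, with a median of +1.5 kcal/mol; this step, one of those counted, lies inside that span.

As to a further step of the class, the reaction energy at B3LYP-D3(BJ)/def2-TZVP is estimated as the one at B3LYP-D3(BJ)/def2-SVP plus 1.5 kcal/mol, give or take 0.8 kcal/mol, as far as that span reaches from the median; what the margin covers is the shift's spread among the counted steps, not the error of either level.

On this step: -54.9 kcal/mol plus 1.5 kcal/mol gives -53.4 kcal/mol; at B3LYP-D3(BJ)/def2-TZVP the calculation gives -52.9 kcal/mol; the two values lie 0.5 kcal/mol apart, inside the margin.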